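How far along its path does this step place the transition state? I start from the drawing, and the step as drawn is `Cl[Si:8]Cl.Fc1cccc([SiH3:4])c1>>Fc1cccc([SiH2:4][SiH:8](Cl)Cl)c1`. The step drawn here, read from left to right, is an insertion of a silylene into the Si-H bond of a hydrosilane. Partner A is `Cl[Si:8]Cl`, which bears Si8, and partner B is `Fc1cccc([SiH3:4])c1`, which bears Si4 and H4.

I read the atoms one at a time. Si8 carries two chlorines and nothing else. Si4 carries three hydrogens, one of them H4, and a benzene ring. That ring has a fluorine meta to the silicon.

Now I count the changes. Si8-Si4 forms. Si8-H4 forms. Si4-H4 breaks. Two bonds form and one breaks, and three atoms carry all of it: Si8, Si4 and H4. In the product Si8 holds two chlorines, the former H4 and Si4. Si4 holds its ring and two hydrogens.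

That leaves me with open questions. Is H4 nearer Si4 at the transition state, or nearer Si8? How far has the silicon-silicon contact closed? Which partner gives electrons?

I fix the scale with the two ends. Partner B starts with an Si4-H4 distance of 1.49 Å at the reactant end of the path. The product has an Si8-Si4 distance of 2.34 Å at the product end of the path and an Si8-H4 distance of 1.49 Å.

Now I look at the structure between them. The optimised geometry has Si8-Si4 at 2.44 Å and Si8-H4 at 1.72 Å and Si4-H4 at 1.72 Å at the transition state. I compare the two distances to H4 directly. Si8-H4 at the transition state, 1.72 Å, and Si4-H4, 1.72 Å, are about the same.

Lengths alone leave the position open, so I turn to bond orders. By bond order is meant the Wiberg bond order in the IAO basis, by charge the IAO charge, at B3LYP-D3(BJ)/def2-SVP. The calculation has Si8-Si4 with a bond order of 0.60 at the transition state, Si8-H4 with a bond order of 0.57 and Si4-H4 with a bond order of 0.35. How far is that along the whole change? The three forming and breaking bonds have made 64% of their change in bond order on average. As for where it lies, the transition state is late.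

Next come the electrons. Which partner gives them? Partner B has given up 0.12 e of charge at the transition state, and partner A has taken up 0.12 e of charge at the transition state. I check the two silicons against their starting values. The silicon of partner A shows Si8 with a charge of 0.49 e at the reactant end of the path and Si8 with a charge of 0.45 e at the transition state. The silicon of partner B shows Si4 with a charge of 0.62 e at the reactant end of the path and Si4 with a charge of 0.67 e at the transition state.

Only now do I ask about energy. How high is the climb to that structure? The setting, unless another is named: electronic energy, ωB97M-V/def2-TZVP//B3LYP-D3(BJ)/def2-SVP, the gas phase, with a barrier measured from the complex of the two partners. The calculation gives a 23.4 kcal/mol barrier above the complex of the two partners, in electronic energy at ωB97M-V/def2-TZVP//B3LYP-D3(BJ)/def2-SVP in the gas phase. Does a continuum medium shift the climb? At B3LYP-D3(BJ)/def2-SVP, in electronic energy, the SMD (solvation model based on density) continuum model of acetonitrile in place of the gas phase moves the barrier, counted from the complex of the two partners, by 0.4 kcal/mol: the two values count as about the same. Where does the step end? The calculation closes it with a reaction energy that comes to -25.6 kcal/mol between the minima at the two ends of the path, in electronic energy at ωB97M-V/def2-TZVP//B3LYP-D3(BJ)/def2-SVP in the gas phase.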